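What happens at the reacting atoms of `CCOC(=O)[N-:7]/[N+:3](C)=[N:5]/C.C[C:8]#[CH:9]>>CCOC(=O)[N:7]1[N:3](C)[N:5](C)[CH:9]=[C:8]1C`, and what does each molecule bring to it?

As drawn, from left to right, this step is a 1,3-dipolar cycloaddition of an azimine to an alkyne.

Look at the groups. The azimine `CCOC(=O)[N-:7]/[N+:3](C)=[N:5]/C` is a chain of three nitrogens. N7, at one end, bears the ethoxycarbonyl group and the formal negative charge. N3, in the middle, bears a methyl group and the formal positive charge, and it is double-bonded to N5, the other end, which bears a methyl group of its own. The alkyne `[CH:9]#[C:8]C` is propyne: C8 bears a methyl group, C9 a hydrogen, and a triple bond joins the two. Two bonds form, each from an end of the chain to an end of the alkyne: N5-C9 closes on the hydrogen-bearing carbon, and N7-C8 closes on the methyl-bearing carbon. N5-N3 drops to a single bond. C9-C8 drops to a double bond. The product `CCOC(=O)[N:7]1[C:8](C)=[CH:9][N:5](C)[N:3]1C` is a neutral ring of five atoms, with no formal charge on N7 or N3, and the ethoxycarbonyl group stands on a ring nitrogen next to the methyl-bearing C8.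

Nothing was optimised in a solvent model: the gas-phase geometries are kept, and the energy in such a model is computed on them as they are; as its zero a barrier has the separated molecules; every barrier here is an electronic energy at B3LYP-D3(BJ)/def2-SVP. In the gas phase this step's barrier is 6.0 kcal/mol; in a conductor-like polarizable continuum model of acetonitrile it is 10.1 kcal/mol; the shift with the change of medium is +4.1 kcal/mol. With 406 steps of this class counted, this change of medium moves the barrier by +3.6 kcal/mol in the median; +1.4 kcal/mol to +5.9 kcal/mol covers eight of ten steps; this step, itself counted, lies within that span. For a further step that belongs to this class, the barrier in the gas phase plus 3.6 kcal/mol serves as the estimate of the one in the conductor-like model of acetonitrile; the margin on that is 2.3 kcal/mol, the span's greatest distance from the median; the margin is on the shift alone, not on how true the continuum model is; the margin of this class is larger than half of its median shift (2.3 kcal/mol against 3.6 kcal/mol): in eight of ten counted steps the barrier shifts the same way, by +1.4 kcal/mol at one end and +5.9 kcal/mol at the other. For the step at hand, 6.0 kcal/mol plus 3.6 kcal/mol gives 9.6 kcal/mol, beside 10.1 kcal/mol computed in the conductor-like model of acetonitrile; the two lie 0.5 kcal/mol apart, inside the margin; without the 3.6 kcal/mol of the rule the gap is 4.1 kcal/mol.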